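The structures as drawn, `COC(=O)[N:5]=[N+:4]=[N-:9].CCC(=O)[C:2](C)=[CH2:8]>>CCC(=O)[C@@:2]1(C)[N:5](C(=O)OC)[N:4]=[N:9][CH2:8]1`, place a methoxycarbonyl group on N5 of the azide. N4 stands next to N5 and bears the formal positive charge, and the terminal N9 bears the formal negative charge and carries no substituent. On the alkene, C2 carries a methyl group and a propanoyl group, while C8 is a bare methylene end. The substituents of both partners therefore sit on N5 and C2, the two atoms that are to be joined.

As drawn, from left to right, this step is a 1,3-dipolar cycloaddition of an azide to an alkene.

Two bonds form, N5-C2 and N9-C8. C2-C8 drops to a single bond, and so does N5-N4. The product closes a ring through C2, N5, N4, N9 and C8, with the methyl and propanoyl groups both on C2.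

The saddle point and the minima on both sides were optimised at B3LYP-D3(BJ)/def2-SVP. At that saddle point the reacting atoms form a ring of five atoms, and the arrangement is s-cis: the oxygen of the non-reacting carbonyl group on C2 lies on the same side of its bond to C2 as the double bond C2-C8. The levels M06-2X/6-31G(d) and ωB97X-D/def2-TZVP are single points on those geometries.

How high is the barrier at the geometry's own level? What does each single-point level do to that number? And what reaction energy belongs to each level?

Unless something else is named, barriers are counted from the separated molecules and given in electronic energy, in the gas phase, at B3LYP-D3(BJ)/def2-SVP.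

Start with one of the single-point levels: in electronic energy in the gas phase, the change from B3LYP-D3(BJ)/def2-SVP to M06-2X/6-31G(d)//B3LYP-D3(BJ)/def2-SVP raises the barrier, counted from the separated molecules, by 5.2 kcal/mol. Turn now to the other: in electronic energy in the gas phase, the change from B3LYP-D3(BJ)/def2-SVP to ωB97X-D/def2-TZVP//B3LYP-D3(BJ)/def2-SVP raises the barrier, counted from the separated molecules, by 10.1 kcal/mol.

For the saddle point itself, one set of structures, the saddle point and the minima on both sides as optimised at B3LYP-D3(BJ)/def2-SVP, gives a barrier in electronic energy above the separated molecules in the gas phase of 11.0 kcal/mol at B3LYP-D3(BJ)/def2-SVP, 16.2 kcal/mol at M06-2X/6-31G(d) and 21.1 kcal/mol at ωB97X-D/def2-TZVP.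

Now the ring product `CCC(=O)[C@]1(C)CN=NN1C(=O)OC`, which comes with a reaction energy of -28.5 kcal/mol at B3LYP-D3(BJ)/def2-SVP in the gas phase, in electronic energy, between the separate, relaxed molecules of the two sides. The first single point on the same structures brings a reaction energy of -35.1 kcal/mol at M06-2X/6-31G(d)//B3LYP-D3(BJ)/def2-SVP in the gas phase, in electronic energy, between the separate, relaxed molecules of the two sides. The remaining single point brings a reaction energy of -27.6 kcal/mol at ωB97X-D/def2-TZVP//B3LYP-D3(BJ)/def2-SVP in the gas phase, in electronic energy, between the separate, relaxed molecules of the two sides.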